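`CC(C)(C)[CH:2]=[N+:3]=[N-:5].C/[CH:8]=[CH:9]\C=O`

I start with what is drawn. The diazo carbon C2 carries a tert-butyl group and one hydrogen. C2 is bonded to N3, and N3 is bonded to the terminal N5. On the alkene, C8 carries a methyl group and C9 carries the aldehyde group. The step is `CC(C)(C)[CH:2]=[N+:3]=[N-:5].C/[CH:8]=[CH:9]\C=O>>CC(C)(C)[C@H:2]1[N:3]=[N:5][C@@H:9](C=O)[C@H:8]1C`.

The step drawn here, read from left to right, is a 1,3-dipolar cycloaddition of a diazo compound to an alkene.

Now I read the bonds. C2-C8 forms. N5-C9 forms. C2-N3 drops to a single bond. C8-C9 drops to a single bond. In the drawn product C2, N3, N5, C9 and C8 make a five-membered ring, with the tert-butyl group on C2, the methyl group on C8 and the aldehyde group on C9.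

Next I turn to the saddle point. It was optimised at B3LYP-D3(BJ)/def2-SVP in gas phase, and so were the minima on both sides. There the reacting atoms form a ring of five atoms. The carbonyl group on C9 is s-cis: its oxygen stands on the same side of its bond to C9 as the double bond C8-C9.

I have three questions. How high is this saddle point at the level of its own geometry? What barrier do other levels give on the same structures? How far does each of those lie from the first number?

The level is B3LYP-D3(BJ)/def2-SVP in the gas phase, the energies are given in electronic energy and a barrier is counted from the separated molecules, unless something else is named. For the saddle point, the calculation gives a barrier of 8.3 kcal/mol above the separated molecules, in electronic energy at B3LYP-D3(BJ)/def2-SVP in the gas phase.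

I keep the structures and take the single points one at a time. The first one carries a barrier of 18.4 kcal/mol above the separated molecules, in electronic energy at B3LYP/def2-SVP//B3LYP-D3(BJ)/def2-SVP in the gas phase. Next comes a barrier of 9.8 kcal/mol above the separated molecules, in electronic energy at M06-2X/6-31G(d)//B3LYP-D3(BJ)/def2-SVP in the gas phase. I end this list with a barrier of 11.0 kcal/mol above the separated molecules, in electronic energy at M06-2X/6-311+G(d,p)//B3LYP-D3(BJ)/def2-SVP in the gas phase.

Now the other end of the step. Where does the product stand against the two starting molecules? The geometry's own level has a reaction energy that comes to -26.8 kcal/mol between the separate, relaxed molecules of the two sides, in electronic energy at B3LYP-D3(BJ)/def2-SVP in the gas phase. The first single point carries a reaction energy that comes to -17.9 kcal/mol between the separate, relaxed molecules of the two sides, in electronic energy at B3LYP/def2-SVP//B3LYP-D3(BJ)/def2-SVP in the gas phase. Next comes a reaction energy that comes to -37.2 kcal/mol between the separate, relaxed molecules of the two sides, in electronic energy at M06-2X/6-31G(d)//B3LYP-D3(BJ)/def2-SVP in the gas phase. The list closes with a reaction energy that comes to -34.1 kcal/mol between the separate, relaxed molecules of the two sides, in electronic energy at M06-2X/6-311+G(d,p)//B3LYP-D3(BJ)/def2-SVP in the gas phase.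

Back to the barriers, and to my third question. I keep the same order and begin with the dispersion term. At B3LYP-D3(BJ)/def2-SVP, in electronic energy, the D3(BJ) dispersion term lowers the barrier, counted from the separated molecules, by 10.1 kcal/mol.

Then I take the two remaining single points in turn. From B3LYP-D3(BJ)/def2-SVP to M06-2X/6-31G(d)//B3LYP-D3(BJ)/def2-SVP the barrier, counted from the separated molecules, rises by 1.5 kcal/mol; both barriers are in electronic energy in the gas phase. For the remaining basis set, from B3LYP-D3(BJ)/def2-SVP to M06-2X/6-311+G(d,p)//B3LYP-D3(BJ)/def2-SVP the barrier, counted from the separated molecules, rises by 2.7 kcal/mol; both barriers are in electronic energy in the gas phase.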